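`O=C(Nc1ccc(c(c1)-c1nc2n(cc1)[c:1]([cH:4]n2)[N:9]1[CH2:2][C@@H:7]([O:6][C@H:10]([CH3:5])[CH2:8]1)[CH3:3])F)N1CCCC1`

Sitting against the ring are methyl C3 on C7, methyl C5 on C10, and, on N9, the fused bicyclic heteroaryl attached through C1. Out beyond that heteroaryl hang a fluoroaryl ring and a urea capped by a pyrrolidine. Here is the whole thing: `O=C(Nc1ccc(c(c1)-c1nc2n(cc1)[c:1]([cH:4]n2)[N:9]1[CH2:2][C@@H:7]([O:6][C@H:10]([CH3:5])[CH2:8]1)[CH3:3])F)N1CCCC1`. The moving part is the ring C10-C8-N9-C2-C7-O6, with O6 bonded back to C10. Energies and geometries are those of a neural network potential named OrbMol v2. In the drawing, N9 and O6 face each other across the ring, and the methyl-bearing carbons flank O6. What happens here is a morpholine ring moving out of its chair. From the chair the ring moves to a twist-boat. The chair is the one in which C5 on C10 is equatorial and C3 on C7 is equatorial.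

The forecaster started from the chair, with both methyls equatorial and nothing axial, and took it as a deep minimum. Leaving it meant pushing the ring torsions through a half-chair-like region of eclipsed bonds, which the forecaster judged a little cheaper than in the carbocycle, as O6 carries no hydrogens. The methyls were thought to add only a minor cost, since a methyl had to drift upright as the ring twisted while the cis pair stayed splayed in the twist-boat. N9 was pictured flattening and adjusting its partial conjugation with the heteroaryl, for a tiny net lowering at most. The urea and fluoroaryl groups were written off as spectators. On those grounds the forecaster put the barrier a little above the usual figure for such rings and the twist-boat well up the climb but beneath the barrier.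

The scale is gas-phase electronic energy, from the first minimum. The path from the chair crosses a saddle point 7.4 kcal/mol above the start. One starting conformer lies behind the barrier. The guess of 10.8 kcal/mol for the barrier turned out 3.4 kcal/mol too high. The step ends 5.2 kcal/mol above its start. For end minus start the guess came to 6.8 kcal/mol, 1.6 kcal/mol too high. That leaves a barrier of 2.2 kcal/mol for the way back. Now for the ring itself. The total pucker of the ring goes from 0.56 Å in the chair to 0.58 Å at the saddle point and to 0.72 Å in the twist-boat. The total of the bond angles around N9 goes from about 345° in the chair to 353° in the transition structure and to about 355° in the twist-boat. At the transition state the departure from flat about N9-C1 comes to about 75°. The potential imitates ωB97M-V with def2-TZVPD. Note for the next pass: keep tracking N9 and its bond to C1 alongside the ring atoms. The step ends before the other chair, which was left out.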